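Start from the drawings and check every atom: `C[C:8](N)=[O:5].C[C:9](=O)[O:13]O>>C[C:9](=O)[O:5][C@:8](C)(N)[O:13]O` is the first reaction, and `C=C[N:7]=[CH2:12].[CH3:6][CH:3]=[CH2:4]>>C=C[N:7]([CH3:12])[CH2:4][CH:3]=[CH2:6]` is the second reaction. An arrow earns belief once each atom on its left has been found on its right.

Start with the first reaction and ask what goes in. On the left stands an amide: C8 bears a methyl group and an amino group and is double-bonded to O5. Beside it stands a peroxy acid: C9 bears a methyl group, a carbonyl oxygen and O13, and O13 in turn bears a hydroxyl group. The amide brings four heavy atoms, the peroxy acid brings five, and the right side holds all nine, which passes the count.

Now read the right side atom by atom. C8 bears four different groups: its methyl group, its amino group, O5 and O13. C9 still has its methyl group and its carbonyl oxygen, but its remaining bond runs to O5. The acyl unit has changed oxygens, so C9-O13 breaks and C9-O5 forms. In the same step O13-C8 forms and C8-O5 drops to a single bond. The tally is two bonds formed and one broken, and the carbonyl of the amide is gone. At the transition state the reacting atoms C8, O5, C9 and O13 form a ring of four atoms. Every hydrogen stays on the atom that carried it on the left. What is new at the end is a carbon carrying an acyloxy group and a hydroperoxy group at once, drawn with a defined configuration. The oxygen-oxygen bond of the peroxy acid comes through intact, now inside the hydroperoxy group on C8.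

Each barrier is counted from the separated molecules; all stand at ωB97M-V/def2-TZVP on geometries from B3LYP-D3(BJ)/def2-SVP in the gas phase. A frequency calculation at B3LYP-D3(BJ)/def2-SVP gives the zero-point and thermal terms; the temperature is 298.15 K. The first reaction's barrier in kcal/mol: electronic energy 34.8; with zero-point energy 36.3; enthalpy 35.1; free energy (harmonic, 1 atm) 50.7; free energy (low modes after Grimme, 1 M) 48.3.

Now the second reaction, read the same way. On the left stands a nitrogen compound: N7 bears a vinyl group and is double-bonded to the methylene carbon C12. Beside it stands propene, with H6 on its methyl carbon C6, C3 in the middle and C4 as the methylene end of its double bond. The count is four heavy atoms, then three, and the right side holds all seven.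

On the right N7 carries three carbon groups: the vinyl group, a methyl group built on C12, and an allyl group attached through C4. Where did that methyl group find its extra hydrogen? The drawing answers: C6-H6 breaks and H6-C12 forms. C4-N7 forms in the same step. The double bonds move as well: C6-C3 rises to a double bond, C3-C4 drops to a single bond, and C12-N7 drops to a single bond. The tally is two bonds formed, one broken and three changed in order. At the transition state the reacting atoms H6, C6, C3, C4, N7 and C12 form a ring of six atoms. The vinyl group on N7 comes through as drawn, and the allyl group at the end carries its double bond between C3 and C6.

The barrier of the second reaction, kind by kind, in kcal/mol: 38.6 (electronic energy), 39.9 (with zero-point energy), 38.7 (enthalpy), 52.4 (free energy, harmonic, 1 atm), 50.6 (free energy, low modes after Grimme, 1 M).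

From 1 atm to 1 M both free-energy barriers fall by 1.9 kcal/mol at 298.15 K (RT ln 24.46): in each reaction two molecules become one saddle point. What is left of the last step once the standard state is set aside, about -0.6 in the first reaction and about +0.1 kcal/mol in the second, is the low modes' treatment after Grimme.

Set the two drawings beside each other. In each, a double bond from carbon to a heteroatom ends as a single bond, and every atom on the left reappears on the right. The first reaction changes bonds between carbon and oxygen alone, while the second reaction changes bonds among carbon, nitrogen and hydrogen. The ring at the transition state holds four atoms in the first reaction and six atoms in the second reaction. The bonds to hydrogen mark the sharpest line between the drawings: in the second reaction H6 leaves C6 and ends on C12, and in the first reaction every hydrogen stays in place. Drawing against drawing, one or more of the bonds that form or break in the second reaction end at a hydrogen atom, in the first reaction none does; both start from two molecules and end as one; the two are paired because their electronic barriers lie within 5.0 kcal/mol, their heavy atoms within three, they share no molecule and are not of one class. In electronic energy the second reaction's barrier is the higher by 3.8 kcal/mol, in free energy (low modes after Grimme, 1 M) by 2.3 kcal/mol: the gap has shrunk by 1.5 kcal/mol. Zero-point energy changes the first reaction's barrier less the second's by +0.2, the step to enthalpy by 0.0, the step to free energy by +1.9 and the last step by -0.6 kcal/mol; a plus raises the first reaction's barrier against the second's. Of the four steps the step to free energy moves the gap most; among pairs of this kind (a hydrogen at the changing bonds in one reaction alone; both from two molecules to one) chosen as this one is, computed alike, in which one step leads at all, it is that step in 42 of every 100; the parts of the step to free energy and of the last step have opposite signs. From enthalpy to free energy (harmonic, 1 atm) the first reaction's barrier shifts by +15.6 and the second reaction's by +13.7 kcal/mol; 1.9 kcal/mol lies between the two steps, and the higher one is the first reaction's. The first reaction's step from enthalpy to free energy (harmonic, 1 atm), +15.6 kcal/mol, by its parts: +10.8 from translation, +6.1 from rotation, -1.3 kcal/mol from vibrations. The second reaction's step from enthalpy to free energy (harmonic, 1 atm), +13.7 kcal/mol, by its parts: +10.6 from translation, +5.3 from rotation, -2.2 kcal/mol from vibrations. The gap between the two steps comes from the motion of whole molecules (translation and rotation), 1.0 kcal/mol, and, the same way, from the vibrations, 0.9 kcal/mol; in 82 of 100 pairs of this kind in which this step leads the larger of the two differences comes from the motion of whole molecules. In 67 of 100 pairs of this kind the zero-point step is the lower where a hydrogen is among the atoms whose bonds form or break; in this pair the two zero-point steps are about the same; here every pair of the kind is counted, whichever step leads, and only the two zero-point steps are compared.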